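Which bonds have to be made and broken, by their atom labels, in `COc1ccc(/[CH:5]=[CH:2]\[CH2:4][N:6]=[N+:7]=[N-:9])cc1>>COc1ccc([C@@H:5]([CH:2]=[CH2:4])[N:9]=[N+:7]=[N-:6])cc1`?

The step drawn here, read from left to right, is a [3,3]-sigmatropic shift of an allylic azide (Winstein rearrangement).

N9-C5 has to be made and N6-C4 has to be broken. Start with the azide of the reactant. Its chain of three nitrogens runs N6, N7, N9, with N6 bonded to the methylene carbon C4, the formal positive charge on N7 and the formal negative charge on N9. C4 is joined to C2, and C2 is joined by a double bond to C5. C5 carries one hydrogen and a para-methoxyphenyl ring, and as drawn this ring stands cis to C4 across the double bond. Along the carbon chain, C2-C5 drops to a single bond and C4-C2 rises to a double bond. In the product, C5 is a stereocentre bearing hydrogen, the aryl ring, a vinyl group made of C2 and C4, and the azide through N9. N6 is now the free end of the azide, with the formal negative charge.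

Geometries from B3LYP-D3(BJ)/def2-SVP; on them electronic energies in the gas phase, barriers from the reactant at its lowest located minimum. Between B3LYP-D3(BJ)/def2-SVP and B3LYP-D3(BJ)/def2-TZVP this step's barrier moves by -2.8 kcal/mol: from 26.0 kcal/mol to 23.2 kcal/mol. In its class, 71 steps computed alike, the same change comes to -2.2 kcal/mol in the median and to between -2.6 kcal/mol and -1.6 kcal/mol in eight of ten: this step lies under the lower end of that span. The barrier at B3LYP-D3(BJ)/def2-TZVP of a next step computed alike is estimated by its barrier at B3LYP-D3(BJ)/def2-SVP with the class's median added, give or take 0.6 kcal/mol: the sum lay that near in eight of ten or more of the steps counted. This step's own barriers, 26.0 kcal/mol at B3LYP-D3(BJ)/def2-SVP and 23.2 kcal/mol at B3LYP-D3(BJ)/def2-TZVP, differ by 2.8 kcal/mol; with the median added the sum reads 23.8 kcal/mol and misses by 0.6 kcal/mol: within the allowance; the allowance is the longer of the span's two sides from the median, so a step beyond the end nearer the median can still lie within the allowance. The 71 steps counted include this step.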